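`C[C:6](=[CH2:3])/[CH:7]=[CH:9]/Cl.C[C:2]#[C:1]C#N>>C[C:6]1=[CH:7][C@H:9](Cl)[C:1](C#N)=[C:2](C)[CH2:3]1`

`CS/[CH:9]=[CH:7]/[C:6](C)=[CH2:3].C[C:2]#[C:1]C#N>>CS[C@H:9]1[CH:7]=[C:6](C)[CH2:3][C:2](C)=[C:1]1C#N`

Read from left to right, both reactions drawn here are of one class: each is a Diels-Alder reaction with an alkyne as the dienophile.

In the chloro member and the methylthio member alike, the alkyne partner is one molecule: a nitrile whose triple bond C2-C1 carries a methyl group on C2 and a cyano group on C1. The diene skeleton is also shared: a four-carbon chain in which the double bonds C3-C6 and C7-C9 are joined through the single bond C6-C7, with a methyl group on C6 and C3 as an unsubstituted methylene end. In each member two bonds form, C3-C2 and C9-C1, and no bond breaks. C3-C6 drops to a single bond, C7-C9 drops to a single bond, and C6-C7 rises to a double bond; C2-C1 is a double bond in the product. The one group that is changed sits on C9: a chloro group in the chloro member, a methylthio group in the methylthio member. C9 is a diene terminus that gains a bond: the group stands directly on a reacting atom. Each product is a six-membered carbocycle of C1, C2, C3, C6, C7 and C9. In it, C9 is a stereocentre bearing one hydrogen and the changed group, C1 bears the cyano group, and C2 and C6 bear methyl groups.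

A barrier means, for both members, the height above the separated molecules; no structure is optimised anew in the solvent model: the geometries are the gas-phase ones; at 1.0 kcal/mol or less a gap counts as too close to call; electronic energy and the level B3LYP-D3(BJ)/def2-SVP apply to every barrier here. In the gas phase the barrier is 17.0 kcal/mol for the chloro member and 12.2 kcal/mol for the methylthio member; the methylthio member's is the lower by 4.8 kcal/mol. In a conductor-like polarizable continuum model of acetonitrile the calculation gives 15.9 kcal/mol for the chloro member and 12.0 kcal/mol for the methylthio member, a gap of 3.9 kcal/mol with the methylthio member as the lower. With the change of medium the chloro member's barrier moves by -1.1 kcal/mol and the methylthio member's by -0.2 kcal/mol; taken as the methylthio member's barrier less the chloro member's, the gap is -4.8 kcal/mol in the gas phase and -3.9 kcal/mol in the conductor-like model of acetonitrile, a move of 0.9 kcal/mol. Taking the counted pairs of the class together, 195 pairs of 214 reactions, the sizes of the moves have these medians: 0.7 kcal/mol for a barrier, 0.5 kcal/mol for a gap; for eight of ten gaps the move is 0.9 kcal/mol or less; the order that is called in the gas phase, in 122 pairs, stands in the conductor-like model of acetonitrile in 108, is turned round in none and is too close to call in 14; this pair is among those counted. With a further pair of the class in view, the gap in the gas phase stands for the gap in the conductor-like model of acetonitrile, give or take 0.9 kcal/mol in eight cases of ten; the barriers themselves move somewhat further: 0.7 kcal/mol in the median against 0.5 kcal/mol, less than twice as far; none of these numbers says how accurate the continuum model is. For this pair the gap's move is 0.9 kcal/mol: within the 0.9 kcal/mol that covers eight cases of ten; the methylthio member has the lower barrier in the gas phase and in the conductor-like model of acetonitrile alike: the order holds.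

How often such an estimate holds was counted on some computed cases of the class; for further cases it may hold less often.

B3LYP-D3(BJ)/def2-SVP puts the gas-phase barriers too low: on the same geometries ωB97M-V/def2-TZVP gives 24.1 kcal/mol for the chloro member and 20.8 kcal/mol for the methylthio member.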